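Which bonds have to be made and broken in `CO/[CH:1]=[CH:5]/C#N.FC(F)(F)[C:9](=[O:3])[O:2][OH:6]>>CO[C@H:1]1[C@H:5](C#N)[O:6]1.FC(F)(F)[C:9]([OH:3])=[O:2]`, and what do I allow for on its barrier?

The step drawn here, read from left to right, is an epoxidation of an alkene by a peracid (the Prilezhaev reaction).

Three bonds have to form: C1-O6, C5-O6 and H6-O3. Two have to break: O6-H6 and O6-O2. Three others change their order: C1-C5 drops to a single bond, C9-O3 drops to a single bond, and O2-C9 rises to a double bond.

Let us place those labels on the two molecules. The alkene is `CO/[CH:1]=[CH:5]/C#N`, with its carbon-carbon double bond between C1 and C5. C1 carries a methoxy group and one hydrogen, and C5 carries a cyano group and one hydrogen. As drawn, the methoxy and cyano groups stand trans across the double bond. The peracid is `[O:3]=[C:9]([O:2][OH:6])C(F)(F)F`, trifluoroperacetic acid. Its chain runs from C9 through O2 and O6 to H6. C9 also carries the trifluoromethyl group and the carbonyl oxygen O3. O6 is the oxygen that passes to the alkene, and H6 is the hydrogen that passes to O3.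

New in `CO[C@@H:1]1[O:6][C@H:5]1C#N` is a three-membered ring of C1, C5 and O6, and C1 keeps its methoxy group while C5 keeps its cyano group. The other product, `[O:2]=[C:9]([OH:3])C(F)(F)F`, is trifluoroacetic acid: its carbonyl group now lies between C9 and O2, and O3 bears the former H6.

Counted from the separated molecules: electronic energies, gas phase, geometries from B3LYP-D3(BJ)/def2-SVP throughout.

At M06-2X/def2-TZVP this step's barrier is 26.0 kcal/mol, at ωB97M-V/def2-TZVP 22.2 kcal/mol: a move by -3.8 kcal/mol.

Among the 176 steps of its class computed alike the median move is -3.9 kcal/mol; between -4.4 kcal/mol and -3.1 kcal/mol lie eight of ten: this step lies inside that span.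

Add the class's median to a barrier at M06-2X/def2-TZVP: in eight of ten or more of these steps the sum lay within 0.8 kcal/mol of the barrier at ωB97M-V/def2-TZVP; on a next step of the class allow for as much.

For this step the sum is 22.1 kcal/mol and the barrier at ωB97M-V/def2-TZVP 22.2 kcal/mol: 0.1 kcal/mol apart, within the allowance; without the median added the miss is 3.8 kcal/mol; this step is itself among the 176 steps counted.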